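Start at the reactant end of the path, where no bond has started to change and two separate molecules lie side by side: `[CH3:1][OH:6].COC(=O)CC(C)(C)[CH:7]=[O:3]>>[CH2:1]=[O:6].COC(=O)CC(C)(C)[CH2:7][OH:3]`. The step drawn here, read from left to right, is an uncatalysed transfer of two hydrogens from an alcohol to a carbonyl group.

Note to self, go through the atoms one at a time. The alcohol is methanol, `[CH3:1][OH:6]`. Its carbon C1 carries three hydrogens, H1 among them, and nothing else apart from O6. Its oxygen O6 carries H6. There is no carbon substituent on C1 at all, only hydrogens.

The carbonyl molecule is `COC(=O)CC(C)(C)[CH:7]=[O:3]`, an aldehyde. C7 is the aldehyde carbon: it is doubly bonded to O3 and carries one hydrogen. Right next to C7 sits a quaternary carbon with two methyl groups on it, so no hydrogen stands on the carbon neighbouring the carbonyl group. That quaternary carbon also carries a methylene group, and the methylene group leads on to a methyl ester. The ester carbon stands three bonds away from C7. The ester group is drawn the same on both sides of the arrow.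

Now the bookkeeping. Two bonds break, both in methanol: H1-C1 and O6-H6. Two bonds form, both on the aldehyde: H1-C7 and H6-O3. Read it hydrogen by hydrogen: H1 goes from carbon to carbon, C1 to C7, and H6 goes from oxygen to oxygen, O6 to O3. All four changes belong to the same step.

The heavy-atom skeletons stay whole, and the two molecules exchange no carbon or oxygen. C1-O6 rises to a double bond, and methanol becomes formaldehyde, `[CH2:1]=[O:6]`, with two hydrogens left on C1 and none on O6. C7-O3 drops to a single bond, and the aldehyde becomes the alcohol `COC(=O)CC(C)(C)[CH2:7][OH:3]`. In that product C7 carries two hydrogens and O3 carries one, a hydroxymethyl group on the same quaternary carbon, with the two methyl groups and the methyl ester as they were. One carbonyl group is lost on one side of the arrow and a new one appears on the other.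

Energies are electronic, at B3LYP-D3(BJ)/def2-SVP in the gas phase, counted from the complex of the two partners; how far a bond has come means the share made of its change in Wiberg bond order between the path's two ends. 31.3 kcal/mol is the barrier, +7.5 kcal/mol the reaction energy. The saddle point has H1-C7 at 1.34 Å (bond order 0.47), H6-O3 at 1.18 Å (bond order 0.45), H1-C1 at 1.35 Å (bond order 0.47) and O6-H6 at 1.20 Å (bond order 0.42). There the four forming and breaking bonds have come 51% of their way on the mean; in its class, 133 steps computed alike, the median is 51% and eight of ten lie between 48% and 53%: this step lies inside that span. Of these steps the half with a reaction energy of +6.0 kcal/mol or under has its saddle points at a median of 50%, the other half at 52%: in this class the bonds have come less far at the saddle points of the less uphill steps; this step is of the more uphill half. Beside two other classes computed alike, from the most downhill on, each with its median reaction energy and the median of how far the bonds have come at its saddle points: 277 steps of the kind a 1,3-dipolar cycloaddition of a diazo compound to an alkyne: -44.4 kcal/mol, 26%; 195 steps of the kind a rearrangement of an isocyanide to a nitrile: -19.3 kcal/mol, 61%; this step's own class, 133 steps: +6.0 kcal/mol, 51%. In this step's class the bonds have come within 3 points of the class's median in eight of ten or more of the steps: so much to allow for on a next step of the class; less far the less uphill that next step is.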